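Which bonds have to be made and broken in `[OH+]=C([C:9](F)=[CH2:6])/[CH:3]=[CH:4]/Cl>>OC1=[CH:3][C@H:4](Cl)[CH2:6][C+:9]1F`? The new bond is C6-C4. C3-C4 drops to a single bond, and C6-C9 drops to a single bond as well.

The step drawn here, read from left to right, is a Nazarov cyclisation.

What is the reactant? It is an open-chain cation with five carbons in its backbone, running from C6 through C9 and an unlabelled central carbon to C3 and C4. The central carbon is joined by a double bond to a protonated oxygen, and the positive charge is drawn on that oxygen. A carbon-carbon double bond stands on each side of this centre: C6-C9 on one side, C3-C4 on the other.

What sits at the reacting atoms? C6 is a methylene end with two hydrogens. C9 bears a fluorine and is joined to the central carbon. C3 bears one hydrogen and is also joined to the central carbon. C4 bears one hydrogen and a chlorine, and the chlorine stands trans to the central carbon across C3-C4 as drawn. All of these substituents stay in place in the product, and the drawn change of connectivity is confined to the one new bond.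

What is new in the product, `OC1=[CH:3][C@H:4](Cl)[CH2:6][C+:9]1F`? C6-C4 closes a five-membered ring. C4 is now a stereocentre bearing hydrogen and chlorine, and C6 is a ring methylene. The positive charge is drawn on C9, next to its fluorine. The oxygen is a neutral hydroxyl group, and its carbon now has a double bond to C3.

Electronic energies in the gas phase, barriers from the reactant at its lowest located minimum; both levels on geometries from B3LYP-D3(BJ)/def2-SVP.

From B3LYP/def2-SVP to B3LYP-D3(BJ)/def2-SVP this step's barrier goes from 25.7 kcal/mol to 24.1 kcal/mol: by -1.6 kcal/mol. Eight of ten of the 130 steps of its class computed alike show a move between -2.3 kcal/mol and -0.6 kcal/mol, with a median of -1.5 kcal/mol: this step lies inside that span. Add the class's median to a barrier at B3LYP/def2-SVP: in eight of ten or more of these steps the sum lay within 0.9 kcal/mol of the barrier at B3LYP-D3(BJ)/def2-SVP; on a next step of the class allow for as much. For this step the sum is 24.2 kcal/mol and the barrier at B3LYP-D3(BJ)/def2-SVP 24.1 kcal/mol: 0.1 kcal/mol apart, within the allowance; with nothing added the two barriers lie 1.6 kcal/mol apart; this step is one of the 130 steps counted.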